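`[Pd+:3]([c:2]1c(C)c2C=C(C(O)=O)[C@H](Oc2c(C)c1)C(F)(F)F)(<-[P:1](c1ccccc1)(c1ccccc1)c1ccccc1)<-[OH:4][B-:6](O)([c:5]1ccc(F)cc1)O`

Pd3 carries an aryl ring through C2, with a methyl group on the neighbouring ring carbon, and a hydroxyl group through O4 that belongs to the boronate on B6: `[Pd+:3]([c:2]1c(C)c2C=C(C(O)=O)[C@H](Oc2c(C)c1)C(F)(F)F)(<-[P:1](c1ccccc1)(c1ccccc1)c1ccccc1)<-[OH:4][B-:6](O)([c:5]1ccc(F)cc1)O>>[Pd:3]([c:5]1ccc(cc1)F)(<-[P:1](c1ccccc1)(c1ccccc1)c1ccccc1)(<-[OH:4][B:6](O)O)[c:2]1c(C)c2C=C(C(=O)O)[C@H](Oc2c(c1)C)C(F)(F)F`. The phosphine is triphenylphosphine, bound through P1. B6 holds C5 of a fluorophenyl ring and two further hydroxyl groups, while the fused oxygen ring of the aryl on Pd3 bears a carboxylic acid and a trifluoromethyl group. The step is an aryl transfer from boron to palladium (a transmetalation). The bond Pd3-C5 is completed, and C5-B6 is lost. The origin of the coordinates and energies is OrbMol v2, which is a neural network potential.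

The forecaster took the start as primed: a cationic palladium held by the phosphine and the hindered aryl, with the boronate attached through O4 and C5 leaning into the vacant site opposite P1. It reasoned that anionic boron left the C5-B6 bond electron-rich and weak, and that the fluorinated aryl remained a good migrating group. With no ligand to lose, it pictured a compact shift through the ring of Pd3, O4, B6 and C5, and judged that ring strain and the distortion at C5 would set a modest barrier. It expected a strong driving force from the collapse of charge separation between palladium and boron, from the new palladium-aryl bond, and from neutral boron stabilised by its oxygens. It trimmed that gain somewhat for the weak hold on O4, which lay opposite C2 and would loosen further. Since the step looked strongly downhill, it placed the saddle point fairly early, with the existing contact keeping the carbon already near the metal.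

The calculation begins with the geometry. C5 already touches Pd3 at the start, though the drawing shows no bond between the two. Pd3-C5 measures 2.13 Å in the transition structure, against 2.34 Å at the start and 2.04 Å at the end. For the forming bond at the saddle point the forecast stood at 2.22 Å, 0.09 Å too long. C5-B6 runs from 1.65 Å at the start to 2.02 Å in the transition structure. The guess for the breaking bond at the saddle point, 1.82 Å, lay 0.20 Å too short. At the saddle point the four atoms on Pd3 pair off, C5 across from P1 and O4 across from C2. At the start Pd3-O4 is 2.13 Å, at the saddle point 2.16 Å, and Pd3-C2 stays at 1.99 Å throughout. At the start the angle C2-Pd3-O4 is 169°, at the transition state 167°, at the end 172°. The potential imitates ωB97M-V/def2-TZVPD. At the start the sum of the three oxygen-boron-oxygen angles at B6 is 329°, at the saddle point 344°, at the end 360°.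

In the drawing of the end, Pd3 holds C2, C5, P1 and O4, and B6 holds oxygen atoms alone. The zero is the starting form, with gas-phase electronic energy. The step has a 12.2 kcal/mol barrier. A single starting conformer stands behind the barrier. On the barrier the forecaster gave 9.0 kcal/mol, which is 3.2 kcal/mol too low. The end lies 5.5 kcal/mol below the start, which leaves a barrier of 17.7 kcal/mol for the way back. On end minus start the forecaster said -17.0 kcal/mol, which is 11.5 kcal/mol too low. Just this one step of the cycle was computed.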